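A: The problem as it is set. Take the reaction `C=C[NH:7]/[N:3]=[C:1](/C)[CH:9]=O>>C[C:1]#[N:3].C=C[NH:7][CH:9]=O`, in which one molecule gives two. How high is the barrier, and how long are N7-C9, C1-C9 and N7-N3 at the transition state? On the convention: energies are given in electronic energy at B3LYP-D3/TZVP in the gas phase, unless something else is named, and a barrier is counted from the reactant as the data set optimised it on its own. The saddle point and the energies, at B3LYP-D3/TZVP, come from the RGD1 data set, which assigned the saddle point to this reaction with a trained classifier and reports no path followed from it at a DFT level; ours, on the data set's geometries, are the bond orders and charges, at B3LYP-D3(BJ)/def2-SVP.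

B: Begin with the structures. What is bonded to what?

A: In the reactant `C=C[NH:7]/[N:3]=[C:1](/C)[CH:9]=O`, N7 bears a hydrogen and a vinyl group and is bonded to N3. N3 is doubly bonded to C1, and C1 bears a methyl group and the formyl carbon C9. In the products, C1 and N3 make up the nitrile `CC#N`, and C9 sits on N7 in `C=CNC=O`.

B: Which bonds must change, then?

A: N7-C9 forms. C1-C9 breaks. N7-N3 breaks. In the drawings the double bond of C1 and N3 becomes a triple bond. The four atoms C1, N3, N7 and C9 make a ring of four at the saddle point.

B: What would one expect from the drawings alone?

A: A forecaster reasoned that the lone pair on N7 would add to the carbonyl carbon early. It reasoned that the formyl group is small, so the nitrogen could come close. The new bond should therefore be fairly well formed at the saddle point. The bond from C1 to C9 was expected to be stretched well beyond a normal single bond but not severed. On the barrier, the forecaster thought the nitrogen-nitrogen bond weak and its cleavage cheap. The forecaster judged that a four-centre arrangement with three changing bonds would be tight. It expected a height that is high but not extreme.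

B: And the geometry that the calculation gives?

A: The saddle point shows N7-C9 at 1.63 Å and C1-C9 at 1.66 Å and N7-N3 at 2.06 Å at the transition state. On the forming bond: the forecast of 1.70 Å for N7-C9 is 0.07 Å longer than the calculated value and counts as a hit. On the breaking carbon-carbon bond: the forecast of 1.98 Å for C1-C9 is 0.32 Å longer than the calculated value.

B: Lengths are one measure. How far has each bond changed in bond order?

A: A word on the measure: charges are IAO charges and bond orders are Wiberg bond orders in the IAO basis, at B3LYP-D3(BJ)/def2-SVP on the data set's geometries. The calculation gives an N7-C9 bond order of 0.74 at the transition state, a C1-C9 bond order of 0.68 and an N7-N3 bond order of 0.41. As shares of the change: N7-C9 has made 62% of its change in bond order, and C1-C9 has made 29% of its change in bond order. For the bond between the two nitrogens, N7-N3 has made 65% of its change in bond order.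

B: How do the two breaking bonds compare?

A: N7-N3 is further along than C1-C9 at the transition state. Against the forming bond, N7-N3 and N7-C9 are about equally far along at the transition state.

B: And the nitrile in the making?

A: The calculation gives a C1-N3 bond order of 2.11 at the transition state.

B: Where does the saddle point stand overall?

A: On average the three forming and breaking bonds stand at 52% of their change in bond order, and the saddle point is central.

B: Now the height.

A: The calculation gives a 58.0 kcal/mol barrier in electronic energy at B3LYP-D3/TZVP in the gas phase (above the reactant as the data set optimised it on its own). On that height: the blind forecast of 43.0 kcal/mol for the barrier in electronic energy at B3LYP-D3/TZVP in the gas phase (above the reactant as the data set optimised it on its own) lies 15.0 kcal/mol under the calculated value.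

B: What of the two sides against each other?

A: The calculation gives a reaction energy of -21.7 kcal/mol in electronic energy at B3LYP-D3/TZVP in the gas phase (between the molecules of the two sides, each as the data set optimised it on its own). For the back reaction it gives a reverse barrier in electronic energy at B3LYP-D3/TZVP in the gas phase (above the separate products, each as the data set optimised it on its own) that comes to 79.7 kcal/mol.

The answer: a barrier of 58.0 kcal/mol in electronic energy at B3LYP-D3/TZVP in the gas phase (above the reactant as the data set optimised it on its own); N7-C9 at 1.63 Å and C1-C9 at 1.66 Å and N7-N3 at 2.06 Å at the transition state.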